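The forecaster could see the drawn structures, the bonds that change, the level and the medium; it could see no number of the calculation, neither an energy nor a distance. The step on the page is this one: `CC[N:6]=[N+:4]=[N-:7].C/[CH:8]=[CH:5]/[N+](=O)[O-]>>CC[N:6]1[N:4]=[N:7][C@@H:8](C)[C@@H:5]1[N+](=O)[O-]`.

As drawn, from left to right, this step is a 1,3-dipolar cycloaddition of an azide to an alkene.

Partner A is `CC[N:6]=[N+:4]=[N-:7]`, which bears N4, N6 and N7, and partner B is `C/[CH:8]=[CH:5]/[N+](=O)[O-]`, which bears C5 and C8. Partner A carries an ethyl group on N6, and N4 stands between N6 and N7. Partner B carries a nitro group on C5 and a methyl group on C8. N6-C5 and N7-C8 form, and a ring of five atoms closes through N6, N4, N7, C8 and C5.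

What should the climb be from the complex of the two partners? The forecaster reasoned that N6 would act as the nucleophilic end of the azide. It mistakenly expected the nitro group to make C5 the electron-poor carbon and C8 the electron-richer one, whereas a nitro group makes the far carbon, here C8, the electron-poor one. The forecaster argued that the nitro group should ease the climb. It also expected alkyl azides to be sluggish dipoles that keep the barrier up. The forecaster thought the loss of free motion would be largely paid in the complex. Tightening into the ring should still cost some entropy. The forecaster guessed a single figure from that balance.

And the two new bonds at the saddle point? The forecaster expected N6-C5 to be the more advanced because, on its mistaken view of C5 as the electron-poor carbon, that pairing should carry the strongest orbital interaction. It expected N7-C8 to trail, with the methyl group on C8 adding some resistance. Both distances were expected to stay well above their final values. The forecaster concluded that the transition state should be early because both partners would be only lightly distorted there.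

How high is the barrier in the calculation? Unless the sentence names something else, read every energy as free energy (harmonic, 1 atm) at ωB97M-V/def2-TZVP on geometries from B3LYP-D3(BJ)/def2-SVP in the gas phase and every barrier as measured from the complex of the two partners. Level after level on the same structures (the saddle point and the minima on both sides, from B3LYP-D3(BJ)/def2-SVP), the barrier in free energy (harmonic, 1 atm) above the complex of the two partners in the gas phase reads 23.1 kcal/mol at B3LYP-D3(BJ)/def2-SVP, 21.9 kcal/mol at B3LYP-D3(BJ)/6-31G(d), 28.7 kcal/mol at M06-2X/def2-TZVP, 25.9 kcal/mol at ωB97X-D/def2-SVP and 26.7 kcal/mol at ωB97M-V/def2-TZVP. The blind forecast of 22.0 kcal/mol for the barrier in free energy (harmonic, 1 atm) above the complex of the two partners at ωB97M-V/def2-TZVP//B3LYP-D3(BJ)/def2-SVP in the gas phase proved 4.7 kcal/mol too low.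

What lies at the end of the climb? The path from the complex to the closed ring carries a -19.8 kcal/mol reaction energy in free energy (harmonic, 1 atm) between the minima at the two ends of the path at ωB97M-V/def2-TZVP//B3LYP-D3(BJ)/def2-SVP in the gas phase.

Which pair of frontier orbitals lies nearer across the two partners? The calculation places the HOMO of partner A at -7.0 eV at B3LYP-D3(BJ)/def2-SVP and the HOMO of partner B at -8.0 eV at B3LYP-D3(BJ)/def2-SVP. The empty levels in question are the LUMO of partner A at -0.7 eV at B3LYP-D3(BJ)/def2-SVP and the LUMO of partner B at -2.4 eV at B3LYP-D3(BJ)/def2-SVP. The gap from the HOMO of partner B to the LUMO of partner A at B3LYP-D3(BJ)/def2-SVP, 7.2 eV, is larger than the gap from the HOMO of partner A to the LUMO of partner B at B3LYP-D3(BJ)/def2-SVP, 4.6 eV.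

How long are the two new bonds? The finished ring supplies the yardstick, with N6-C5 measuring 1.43 Å at the product end of the path and N7-C8 measuring 1.48 Å. The optimised saddle point has N6-C5 measuring 2.12 Å at the transition state. The forecast of 2.15 Å for N6-C5 proved 0.03 Å too long, which counts as a hit. For the other new bond the same structure has N7-C8 measuring 2.03 Å. The forecast of 2.35 Å for N7-C8 proved 0.32 Å too long.

The remaining question concerns the look of the transition state. By bond order is meant the Wiberg bond order in the IAO basis, by charge the IAO charge, at B3LYP-D3(BJ)/def2-SVP. How far have the bonds come at the saddle point? The new links appear as N6-C5 with a bond order of 0.34 at the transition state and N7-C8 with a bond order of 0.43. Within the partners the structure has N6-N4 with a bond order of 1.45, C5-C8 with a bond order of 1.43 and N4-N7 with a bond order of 2.05. Along the path the bonds change in one stage. N6-C5 has made 33% of its change in bond order at the transition state, and N7-C8 has made 43% of its change in bond order. The blind forecast that N6-C5 would lead and N7-C8 would trail does not hold. The two forming bonds have made 38% of their change in bond order on average, with a synchronicity of 0.86 at the transition state. The blind forecast that the transition state would be early holds: the saddle point is early.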